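Notes to self: the formamide ring shift, one step. The drawing: `C1C[CH2:5][N:8]1[CH:6]=[O:4]>>C1C[CH2:5][O:4][CH:6]=[N:8]1`. N8 sits in a four-membered ring, bonded to the methylene C5 inside the ring and to the formyl carbon C6 outside it. C6 carries O4 as its double-bonded oxygen, plus one hydrogen. C5 has two hydrogens and one further ring carbon as its neighbour. On the right the same atoms make a six-membered ring, in which C5 is bonded to O4 and C6 stands between O4 and N8. Reading across: O4-C5 forms and N8-C5 breaks, so C5 moves from N8 to O4. C6-N8 rises to a double bond, and O4-C6 drops to a single bond.

From the structures alone, one would expect C5 to travel across the unit of N8, C6 and O4. The forecaster pictured C5 bridging N8 and O4 at partial bonds in a ring of four atoms. It reasoned that this geometry would be awkward and electronically poor. Neither a tight back-side attack nor good orbital overlap would be available. The forecaster argued that this alone would push the barrier up. The forecaster judged N8-C5 to be the weak point. It mistakenly expected O4 to gain nucleophilic character only as the delocalization over the amide unit was disturbed, though an amide oxygen is already nucleophilic because of that delocalization. It concluded that N8-C5 would lengthen ahead of O4-C5 forming. The transition state should sit roughly midway between the two minima. The forecaster concluded that the path would run in a single stage, with one transition state and no intermediate.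

Now the path itself. The level is B3LYP-D3(BJ)/def2-SVP in the gas phase and the energies are given in electronic energy, unless something else is named; a barrier is counted from the minimum at the reactant end of the path. For what the bonds do, bond orders are Wiberg bond orders in the IAO basis. The bonds to watch are O4-C5 and N8-C5: 23% into the stretch of the path in which the bonds change, the electronic energy at B3LYP-D3(BJ)/def2-SVP in the gas phase stands at 55.9 kcal/mol above the minimum at the reactant end of the path; O4-C5 is 2.34 Å long (bond order 0.07), N8-C5 is 1.97 Å long (0.80).

Where does the transition state lie? The transition state lies at 49% of the stretch of the path in which the bonds change. The blind forecast that the transition state would be central holds: the two forming and breaking bonds have made 44% of their change in bond order at the transition state, on average: by that measure (under 40% early, over 60% late) it is central; where it lies on the way, in per cent of the stretch, is another measure.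

How high is that saddle point? The calculation arrives at a 74.6 kcal/mol barrier in electronic energy above the minimum at the reactant end of the path at ωB97M-V/def2-TZVP//B3LYP-D3(BJ)/def2-SVP in the gas phase. Beside it stands a 71.9 kcal/mol barrier in electronic energy above the minimum at the reactant end of the path at B3LYP-D3(BJ)/def2-SVP in the gas phase. The blind forecast of 40.0 kcal/mol for the barrier in electronic energy above the minimum at the reactant end of the path at B3LYP-D3(BJ)/def2-SVP in the gas phase came out 31.9 kcal/mol too low.

Do the two bonds on C5 change together or one after the other? N8-C5 is half changed at 47% of the stretch of the path in which the bonds change, and O4-C5 is half changed at 58% of that stretch. The blind forecast that N8-C5 would change before O4-C5 along the path has the numbers leaning in its favour: they put N8-C5 ahead, though not by enough on every measure for a firm call. On the overall course, the forecast that the path would run in one stage holds: the path runs in one stage.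

Back to O4-C5 and N8-C5: 98% into the stretch of the path in which the bonds change, the electronic energy at B3LYP-D3(BJ)/def2-SVP in the gas phase stands at 24.0 kcal/mol above the minimum at the reactant end of the path; O4-C5 is 1.70 Å long (bond order 0.84), N8-C5 is 2.51 Å long (0.01).

The point at 98% of that stretch is not the path's end: its energy stands 28.0 kcal/mol above the minimum at the product end of the path. Last comes a reaction energy of -4.0 kcal/mol in electronic energy between the minima at the two ends of the path at B3LYP-D3(BJ)/def2-SVP in the gas phase.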